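What could the forecaster see? It had the structures, the bonds that change, the level, the medium and the question asked. It had no number from the calculation. The reaction as drawn is `[H]/N=C(N)\[CH:6]=[O+:4]\[CH-:2]C.O[CH3:3]>>[H]/N=C(/N)[CH2:6][O:4][CH:2](C)[CH2:3]O`. Here partner A is `[H]/N=C(N)\[CH:6]=[O+:4]\[CH-:2]C`, which bears C2, O4 and C6, and partner B is `[CH3:3]O`, which bears C3 and H3. In partner A, C6 carries the amidine carbon and a double bond to O4, which bears the formal positive charge. O4 is bonded to C2, which bears the formal negative charge and a methyl group. In partner B, C3 carries the hydroxyl group and H3. Comparing the two sides, C2-C3 forms, C6-H3 forms and C3-H3 breaks. The drawing leaves three things open: how high the climb is, how long these bonds are at the saddle point, and where on the path that point lies.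

The forecaster pictured H3 moving as a hydride from C3 to C6, with C2 capturing C3 in a single event. It judged that the positive oxygen and the amidine would make C6 strongly electrophilic, which is probably mistaken, as the amidine should stabilise negative charge on C6 and leave C2 the more electrophilic end. It reasoned that the carbon-hydrogen bond on C3 would be strong and costly to break. The forecaster argued that neutralising both charges of the reactant would release much energy and pull the barrier down. The forecaster weighed the two pulls and guessed a barrier from them. It expected H3 to stand roughly midway between C3 and C6 with both distances stretched. It expected the donor bond C3-H3 to stretch considerably since it mistook that bond for an unactivated one, though the hydroxyl oxygen on C3 activates it. It expected C6-H3 to be a little shorter since, on its premise about C6, the acceptor should be very electrophilic. It reasoned that the energy released would push the saddle point early and that the strong donor bond would push it late. The forecaster concluded that the transition state would be central.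

How many stages does the path have? The path runs in one stage. What, then, happens to the bond that is lost? The path opens with C3-H3 at 1.11 Å at the reactant end of the path and reaches C3-H3 at 1.33 Å at the transition state. The forecast of 1.38 Å for C3-H3 came out 0.05 Å too long, which counts as a hit.

And the bond that forms to the same hydrogen? The path ends with C6-H3 at 1.10 Å at the product end of the path, and the optimised saddle point has C6-H3 at 1.50 Å at the transition state. The forecast of 1.34 Å for C6-H3 came out 0.16 Å too short.

What of the new carbon-carbon bond? The computed structures give C2-C3 at 2.33 Å and C2-C3 at 1.53 Å at the product end of the path.

The next question needs a definition: charges are IAO charges and bond orders are Wiberg bond orders in the IAO basis, at B3LYP-D3(BJ)/def2-SVP. The saddle point carries a bond order of 0.33 for C2-C3 at the transition state, a bond order of 0.38 for C6-H3 and a bond order of 0.54 for C3-H3. The bond C2-O4, drawn single on both sides, shows a bond order of 1.20 for C2-O4. Against the two ends of the path, C2-C3 stands at 33% of its change in bond order, C6-H3 stands at 41% of its change in bond order and C3-H3 stands at 43% of its change in bond order. C3-H3 and C6-H3 are about equally far along at the transition state. The three forming and breaking bonds have made 39% of their change in bond order on average at the transition state. The blind forecast that the transition state would be central does not hold: the saddle point is early.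

What remains is the height of the climb. The level is ωB97M-V/def2-TZVP//B3LYP-D3(BJ)/def2-SVP in the gas phase and the energies are given in electronic energy, unless something else is named; a barrier is counted from the separated molecules. Which pairing of frontier orbitals lies closer? The gap from the HOMO of partner A to the LUMO of partner B at B3LYP-D3(BJ)/def2-SVP, 6.4 eV, is larger than the gap from the HOMO of partner B to the LUMO of partner A at B3LYP-D3(BJ)/def2-SVP, 5.6 eV.

What does it cost to bring the two partners into the shapes they have at the saddle point? Partner A carries an electronic distortion energy of partner A of 28.4 kcal/mol at B3LYP-D3(BJ)/def2-SVP in the gas phase. Partner B carries an electronic distortion energy of partner B of 24.2 kcal/mol at B3LYP-D3(BJ)/def2-SVP in the gas phase. What comes back once they meet? Between them stands an electronic interaction energy of -33.0 kcal/mol between the two distorted partners at the transition state at B3LYP-D3(BJ)/def2-SVP in the gas phase. The 28.4 kcal/mol of electronic energy to distort partner A, the 24.2 kcal/mol of electronic energy to distort partner B and the electronic interaction energy of -33.0 kcal/mol between them add up to the barrier of 19.6 kcal/mol in electronic energy above the separated molecules at B3LYP-D3(BJ)/def2-SVP in the gas phase.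

How high is the barrier at the remaining levels? Keeping the structures of the saddle point and of the minima on both sides as B3LYP-D3(BJ)/def2-SVP gave them, the barrier in electronic energy above the separated molecules in the gas phase is 19.6 kcal/mol at B3LYP-D3(BJ)/def2-SVP, 23.1 kcal/mol at M06-2X/def2-TZVP and 21.0 kcal/mol at ωB97M-V/def2-TZVP. The blind forecast of 28.0 kcal/mol for the barrier in electronic energy above the separated molecules at ωB97M-V/def2-TZVP//B3LYP-D3(BJ)/def2-SVP in the gas phase came out 7.0 kcal/mol too high.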